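`C/[C:3](O)=[CH:4]/[CH:6]=[CH:8]/N`

The bonds C3-C8, C3-C4, C4-C6 and C8-C6 are the ones at stake in the step `C/[C:3](O)=[CH:4]/[CH:6]=[CH:8]/N>>C[C@:3]1(O)[CH:4]=[CH:6][C@H:8]1N`. In this step, as in every member of its class, a carbon-carbon bond forms, a carbon-carbon single bond becomes a double bond and two carbon-carbon double bonds become single bonds; the members are steps that start from one molecule, all from a public data set and recomputed here. For the class it counts which bonds change and which of them share an atom, nothing else in the molecule; no member has more than 10 non-hydrogen atoms.

What is the starting molecule? It is a neutral open chain of five carbons with a conjugated diene in it, seven non-hydrogen atoms in all. C3-C4 and C8-C6 are drawn double, and C4-C6 between them is drawn single. C3 carries a hydroxyl group and a methyl group, and that end of the diene is an enol. C4 and C6 carry one hydrogen each. C8 carries one hydrogen and an amino group, and that end is an enamine.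

Which bonds change, and how? C3-C8 forms, between the two ends of the diene. C3-C4 drops to a single bond, C8-C6 drops to a single bond, and C4-C6 rises to a double bond. At the saddle point the reacting atoms form a ring of four atoms.

What is new in the product? It is a cyclobutene, a ring of four carbons with its double bond at C4-C6. C3 is now a saturated ring carbon bearing the hydroxyl and methyl groups, and C8 a saturated ring carbon bearing the amino group and a hydrogen; both are stereocentres as drawn.

The geometries come from B3LYP-D3(BJ)/def2-SVP; the barriers, electronic energies in the gas phase, count from the minimum at the reactant end of the path. From B3LYP-D3(BJ)/def2-SVP to ωB97M-V/def2-TZVP this step's barrier goes from 47.5 kcal/mol to 47.1 kcal/mol: by -0.4 kcal/mol. Its class, 388 steps computed alike, has a median of +1.2 kcal/mol for that change, with eight of ten from -0.1 kcal/mol to +2.5 kcal/mol: this step lies under the lower end of that span. Here the allowance outweighs the class's median move, +1.2 kcal/mol; for a next step computed alike expect the barrier at ωB97M-V/def2-TZVP within 1.3 kcal/mol of its barrier at B3LYP-D3(BJ)/def2-SVP plus the class's median: the sum lay that near in eight of ten or more of the steps counted. This step's own two misses: 0.4 kcal/mol with nothing added, 1.6 kcal/mol with the median added (48.7 kcal/mol against 47.1 kcal/mol); the second is outside the allowance; here the barrier at B3LYP-D3(BJ)/def2-SVP taken as it is lies nearer than the sum. This step is one of the 388 steps counted.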